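Reactant end of the path, nothing changed yet, so just read the structures. The reaction as drawn: `C[Si](C)(C)[CH:5]=[N+:9]=[N-:4].COC(=O)C[C:1]#[CH:7]>>COC(=O)C[C:1]1=[CH:7][N:4]=[N:9][C@@H:5]1[Si](C)(C)C`. As drawn, from left to right, this step is a 1,3-dipolar cycloaddition of a diazo compound to an alkyne.

Left molecule: `C[Si](C)(C)[CH:5]=[N+:9]=[N-:4]`. C5 carries the trimethylsilyl group and one hydrogen and is double-bonded to N9. N9 is double-bonded to N4, the terminal nitrogen. Formal charges: plus on N9, minus on N4. Right molecule: `COC(=O)C[C:1]#[CH:7]`. C7 is the terminal alkyne carbon and carries one hydrogen. C1 is the inner alkyne carbon and carries a methylene group linked to the methyl ester group. C1-C7 is drawn as a triple bond.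

Now the right-hand side of the arrow: `COC(=O)C[C:1]1=[CH:7][N:4]=[N:9][C@@H:5]1[Si](C)(C)C`. The product holds a five-membered ring and carries no formal charges. Reading around that ring by labels: C1, C7, N4, N9, C5, and back to C1. Two bonds form: C5-C1 and N4-C7. C5-N9 drops to a single bond. C1-C7 is drawn double on this side. C5 now has four single bonds: to silicon, to hydrogen, to C1 and to N9. N4 is bonded to C7 and N9. The ester group and the trimethylsilyl group take part in no drawn bond change.

Conventions for these notes: the level is B3LYP-D3(BJ)/def2-SVP in the gas phase, the energies are given in electronic energy and a barrier is counted from the complex of the two partners, unless something else is named. The bond orders are of Wiberg's kind, in the IAO basis and the charges are IAO charges.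

Look at C5-C1 and N4-C7 on the way to the transition state. Once 24% of the stretch of the path in which the bonds change lies behind, the electronic energy at B3LYP-D3(BJ)/def2-SVP in the gas phase has come to 18.6 kcal/mol above the complex of the two partners; C5-C1 measures 2.38 Å (bond order 0.21), N4-C7 measures 2.33 Å (0.20).

Where does the transition state lie? The transition state is reached at 32% of the stretch of the path in which the bonds change.

How high is the barrier? The calculation finds a barrier that comes to 19.7 kcal/mol in electronic energy above the complex of the two partners at B3LYP-D3(BJ)/def2-SVP in the gas phase. Beside it stands a barrier that comes to 22.9 kcal/mol in electronic energy above the complex of the two partners at ωB97M-V/def2-TZVP//B3LYP-D3(BJ)/def2-SVP in the gas phase.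

How far have the bond changes come at the transition state? Judged by how far the bond changes have come at the transition state, 27% on average (under 40% early, over 60% late), the transition state is early; the per cent of the stretch says where it lies on the way, which is another measure. The path has a single stage.

Now look at C5-C1 and N4-C7 again, on the product side of the transition state. Once 48% of the stretch of the path in which the bonds change lies behind, the electronic energy at B3LYP-D3(BJ)/def2-SVP in the gas phase has come to 14.7 kcal/mol above the complex of the two partners; C5-C1 measures 2.07 Å (bond order 0.56), N4-C7 measures 2.08 Å (0.52).

The path goes on beyond the point at 48% of that stretch: the energy there is still 66.1 kcal/mol above the minimum at the product end of the path. The step has a reaction energy of -51.4 kcal/mol in electronic energy between the minima at the two ends of the path at B3LYP-D3(BJ)/def2-SVP in the gas phase.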